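The bonds that have to be made and broken, named by their atom labels, are read from the reaction as drawn: `C[C:3](/[CH:1]=[C:2](/c1ccncc1)[CH:5]=[CH2:9])=[C:6]=O>>C[C:3]1=[CH:1][C:2](c2ccncc2)=[CH:5][CH2:9][C:6]1=O`. As drawn, from left to right, this step is a six-electron ring closure of a dienylketene to a cyclohexa-2,4-dienone.

One new bond forms, C6-C9, and no bond breaks. The remaining changes are changes of order along the chain of atoms that links C6 to C9 in the reactant. C6-C3 drops to a single bond. C3-C1 rises to a double bond. C1-C2 drops to a single bond. C2-C5 rises to a double bond. C5-C9 drops to a single bond. The double bond from C6 to oxygen stands on both sides of the arrow.

In the reactant, C6 is the ketene carbon: it bears the oxygen and is doubly bonded to C3, and it carries no other group. C3 carries a methyl group and is singly bonded to C1. C1 carries one hydrogen and is doubly bonded to C2. C2 carries a pyridine ring, attached through the ring carbon opposite the ring nitrogen, and also carries the vinyl group made up of C5 and C9. C5 bears one hydrogen, and C9 is the methylene end of that vinyl group. The configuration drawn at C1-C2 places C3 and C5 on the same side of that double bond.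

The atoms of the pyridine ring and the methyl group stand outside the list of changing bonds, and each hydrogen stays on its carbon. What is new in the product is a six-membered ring made entirely of carbon atoms, closed by C6-C9. C6 is now a ketone carbon within that ring, and C9 is a ring methylene bonded to C5 and C6.

Counted from the minimum at the reactant end of the path; in this class one molecule passes through the saddle point; all at B3LYP-D3(BJ)/def2-SVP, geometries and harmonic frequencies too, as an ideal gas at 298.15 K and 1 atm. From electronic to Gibbs free energy a barrier adds three changes: zero-point energy, thermal enthalpy, and entropy times minus the temperature. 6.3 kcal/mol in electronic energy, 6.9 kcal/mol in free energy: a correction of +0.6 kcal/mol. The entropy term alone comes to +1.6 kcal/mol: a single molecule keeps its translation and nearly all its rotation on the way to the saddle point. Over 53 counted reactions of the class: a median of +1.0 kcal/mol, +0.6 kcal/mol to +1.2 kcal/mol for four in five; here it lies at the lower end of that range. For a further reaction of the class: its electronic barrier plus 1.0 kcal/mol, margin 0.4 kcal/mol: enough in at least four of five counted reactions. Here: 6.3 kcal/mol plus 1.0 kcal/mol makes 7.3 kcal/mol, against 6.9 kcal/mol computed: 0.4 kcal/mol apart, inside the margin.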